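What can be read from the drawing alone? In `C[C:9](=[CH2:4])[O:5][CH2:2]/[CH:6]=[CH:7]/F` the carbon C9 carries a methyl group and the methylene end C4, and it is tied through O5 to the methylene C2. C7 bears the fluorine. On the way to `C[C:9]([CH2:4][C@@H:7](F)[CH:6]=[CH2:2])=[O:5]` C4-C7 forms and O5-C2 breaks. C9-O5 rises to a double bond, C2-C6 rises to a double bond, C4-C9 drops to a single bond and C6-C7 drops to a single bond. The reacting atoms form a ring of six atoms at the transition state, in the boat shape.

What would one say without a number? The forecaster reasoned that trading a carbon-oxygen single bond and a carbon-carbon double bond for a carbon-carbon single bond and a carbonyl group should release much energy. It reasoned that the methyl group on C9 should help by giving a ketone. The forecaster thought that moving fluorine off an alkene carbon would cost something, so that the release should be somewhat reduced. For the barrier, the forecaster argued that a boat should cost extra over a chair, and that the fluorine might add a further penalty by making C7 a poorer partner for C4.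

How is an energy to be counted here? The convention has to be fixed: unless something else is named, an energy here is an electronic energy at ωB97M-V/def2-TZVP on geometries from B3LYP-D3(BJ)/def2-SVP in the gas phase, and a barrier is counted from the reactant at its lowest located minimum. For the height of the saddle point, the calculation finds a 35.6 kcal/mol barrier in electronic energy above the reactant at its lowest located minimum at ωB97M-V/def2-TZVP//B3LYP-D3(BJ)/def2-SVP in the gas phase. The blind forecast of 35.0 kcal/mol for the barrier in electronic energy above the reactant at its lowest located minimum at ωB97M-V/def2-TZVP//B3LYP-D3(BJ)/def2-SVP in the gas phase was 0.6 kcal/mol too low, which counts as a hit. On the balance between the two sides, the blind forecast of -19.0 kcal/mol for the reaction energy in electronic energy between the separate, relaxed molecules of the two sides at ωB97M-V/def2-TZVP//B3LYP-D3(BJ)/def2-SVP in the gas phase was 2.3 kcal/mol too high.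

What do other levels make of the same geometries? Side by side, on the geometries optimised at B3LYP-D3(BJ)/def2-SVP, the saddle point's and those of the minima on both sides, the barrier in electronic energy above the reactant at its lowest located minimum in the gas phase comes to 30.0 kcal/mol at B3LYP-D3(BJ)/def2-SVP, 36.8 kcal/mol at M06-2X/def2-TZVP, 35.4 kcal/mol at ωB97X-D/def2-TZVP and 35.6 kcal/mol at ωB97M-V/def2-TZVP. Against the level of the geometry itself, in electronic energy in the gas phase, the change from B3LYP-D3(BJ)/def2-SVP to M06-2X/def2-TZVP//B3LYP-D3(BJ)/def2-SVP raises the barrier, counted from the reactant at its lowest located minimum, by 6.8 kcal/mol. Likewise, in electronic energy in the gas phase, the change from B3LYP-D3(BJ)/def2-SVP to ωB97X-D/def2-TZVP//B3LYP-D3(BJ)/def2-SVP raises the barrier, counted from the reactant at its lowest located minimum, by 5.4 kcal/mol.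

What does a medium do? For the polar one, going from the gas phase to the SMD (solvation model based on density) continuum model of acetonitrile at B3LYP-D3(BJ)/def2-SVP, in electronic energy, lowers the barrier, counted from the reactant at its lowest located minimum, by 1.7 kcal/mol. With the other continuum model, going from the gas phase to a conductor-like polarizable continuum model of acetonitrile at B3LYP-D3(BJ)/def2-SVP, in electronic energy, lowers the barrier, counted from the reactant at its lowest located minimum, by 1.8 kcal/mol. For toluene, going from the gas phase to the SMD (solvation model based on density) continuum model of toluene at B3LYP-D3(BJ)/def2-SVP, in electronic energy, moves the barrier, counted from the reactant at its lowest located minimum, by 1.0 kcal/mol, which counts as about the same.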